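What happens in the step `C/[N+:1]([CH2-:6])=[CH:3]\C#N.C[Se][CH:4]=[CH2:5]>>C[Se][C@H:4]1[CH2:6][N:1](C)[C@@H:3](C#N)[CH2:5]1`, and how high is its barrier?

One partner, `[CH2-:6]/[N+:1](C)=[CH:3]/C#N`, is a chain of three atoms, C6, N1 and C3. N1 sits in the middle, carries a methyl group and bears the formal positive charge. C6 is a methylene end with the formal negative charge. C3 is the other end: it bears one hydrogen and the cyano group, and a double bond joins it to N1 as drawn. The other partner, `[CH2:5]=[CH:4][Se]C`, is an alkene with two carbons. C4 bears the methylselenyl group, attached through selenium, and C5 is a methylene end. A double bond joins C4 and C5.

The chain thus offers two carbon ends, C3 and C6, and the alkene offers two, C4 and C5. A unit of three atoms adds across a unit of two atoms, and three plus two gives a ring of five. The ends can meet in two ways, and the drawn product, `C[Se][C@@H:4]1[CH2:5][C@H:3](C#N)[N:1](C)[CH2:6]1`, settles the pairing: C3 is joined to C5, and C6 is joined to C4. Two bonds form, C3-C5 and C6-C4, and C5-C4 drops to a single bond.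

Going round the five-membered ring of the product, one meets N1, C3, C5, C4 and C6. The methyl group stays on N1, which is now a neutral ring nitrogen with three single bonds, and both formal charges are gone. The cyano group stays on C3 and the methylselenyl group stays on C4, so C5 stands between the two substituted ring carbons. C3 and C4 are the stereocentres of the product, and C5 and C6 are its two ring methylene groups. The transition state joining these structures has the endo shape.

Each number in a solvent rests on single points at the gas-phase geometries, in electronic energy at B3LYP-D3(BJ)/def2-SVP, and is set against the gas phase; the barrier is counted from the complex of the two partners; up to 0.5 kcal/mol counts as about the same. For this step, the calculation finds a barrier of 3.2 kcal/mol in the gas phase. The conductor-like model raises the barrier by 1.0 kcal/mol in acetonitrile and raises it by 0.5 kcal/mol in toluene: the second counts as about the same as in the gas phase. SMD raises the barrier by 1.1 kcal/mol in acetonitrile and raises it by 0.6 kcal/mol in toluene. For each solvent the two continuum models, the conductor-like one and SMD, give barriers within 0.5 kcal/mol of each other. The charges are IAO charges. The labelled atoms are, as drawn, C6, N1 and C3 of the chain and C4 and C5 of the alkene: C3-C5 and C6-C4 form, and C5-C4 drops to a single bond. At the transition state the labelled atoms bear about as much charge, signs aside, as at the reactant end of the path. In every 100 steps computed alike whose labelled atoms bear about as much charge, signs aside, at the transition state, acetonitrile in the conductor-like model lowers the barrier in 51, raises it in 16 and leaves it about the same in 33: this step belongs to the 16 with the higher barrier; in SMD acetonitrile raises this step's barrier.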